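The step, as drawn, is `[H]/N=[C:5](/C)[O:8][CH:2]1C(C)[CH2:9]1>>[H]/N=[C:5](/C)[CH2:9]C(C)[CH:2]=[O:8]`. What changes in this step is this: a carbon-carbon bond forms, a carbon-carbon bond breaks, a carbon-oxygen bond breaks and a carbon-oxygen single bond becomes a double bond; the class of this step holds steps that start from one molecule, taken from two public data sets and computed anew, that share one pattern of such changes with it. Membership goes by the changing bonds and by which of them share an atom, not by what else the molecule bears; the largest member has 10 non-hydrogen atoms.

Start with the groups on the reacting atoms. C2 is a carbon of a cyclopropane ring and carries one hydrogen and the oxygen O8. C9, a methylene carbon of the same three-membered ring, carries two hydrogens. The third ring carbon is bonded to both C2 and C9 and carries a methyl group. O8 links the ring at C2 to C5, and this makes the ring carbon part of an open ether-type link to the rest of the molecule. C5 carries a methyl group and a double bond to a nitrogen, and that nitrogen bears one hydrogen. The whole reactant is a single neutral molecule with no formal charge on any atom. In this step C9-C5 forms, C2-C9 breaks, C5-O8 breaks and C2-O8 rises to a double bond. At the saddle point C2, O8, C5 and C9 make up a ring of four atoms. The product is an open chain with no ring: C5 now bears the methylene C9 where it bore O8, and C2 is an aldehyde carbon with O8 as its carbonyl oxygen.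

Gas phase, electronic energies, barriers from the minimum at the reactant end of the path; the geometries come from B3LYP-D3(BJ)/def2-SVP. Between M06-2X/def2-TZVP and ωB97M-V/def2-TZVP this step's barrier moves by -1.9 kcal/mol: from 80.6 kcal/mol to 78.7 kcal/mol. Among the 107 steps of its class computed alike the median move is -1.2 kcal/mol; between -2.2 kcal/mol and 0.0 kcal/mol lie eight of ten: this step lies inside that span. For a next step computed alike expect the barrier at ωB97M-V/def2-TZVP within 1.2 kcal/mol of its barrier at M06-2X/def2-TZVP plus the class's median: eight of ten or more of the counted steps lay inside. This step's own barriers, 80.6 kcal/mol at M06-2X/def2-TZVP and 78.7 kcal/mol at ωB97M-V/def2-TZVP, differ by 1.9 kcal/mol; the sum with the median, 79.4 kcal/mol, is 0.7 kcal/mol off, within the allowance. The 107 steps counted include this step.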